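The bonds that have to be made and changed carry their atom labels in `CC(=O)[N-:5][N+:3](C)=[CH2:9].N#CC[CH:6]=[CH2:1]>>CC(=O)[N:5]1[N:3](C)[CH2:9][C@@H:6](CC#N)[CH2:1]1`. The step drawn here, read from left to right, is a 1,3-dipolar cycloaddition of an azomethine imine to an alkene. Two bonds form, C9-C6 and N5-C1, while C9-N3 and C6-C1 each drop to a single bond. The azomethine imine `[CH2:9]=[N+:3](C)[N-:5]C(C)=O` offers a chain of three atoms, N5, N3 and C9. N5 carries the formal negative charge and an acetyl group; N3 carries the formal positive charge and a methyl group, and it is double-bonded to C9, a methylene carbon. The alkene `[CH2:1]=[CH:6]CC#N` has its double bond between C1 and C6: C1 is a methylene end, and C6 bears one hydrogen and a cyanomethyl group. In the product `CC(=O)[N:5]1[CH2:1][C@H:6](CC#N)[CH2:9][N:3]1C`, the atoms N5, N3, C9, C6 and C1 make up a five-membered ring, and both nitrogens are formally uncharged. C6 is the one stereocentre drawn in the product, and the cyanomethyl group stands on it. Each barrier stands above the separated molecules; every structure stays as optimised in the gas phase; a solvent model changes the energy alone; every barrier here is an electronic energy at B3LYP-D3(BJ)/def2-SVP. This step's barrier stands at 6.1 kcal/mol in the gas phase and at 8.5 kcal/mol in a conductor-like polarizable continuum model of acetonitrile; the shift with the change of medium is +2.4 kcal/mol. In the class as counted, 221 steps, the same change of medium shifts the barrier by +3.0 kcal/mol in the median, and by +1.4 kcal/mol to +5.1 kcal/mol in eight of ten; this step is one of the counted; it lies within that span. With a further step of the class in view, the barrier in the gas phase plus 3.0 kcal/mol serves as the estimate of the one in the conductor-like model of acetonitrile; the margin on that is 2.1 kcal/mol, the span's greatest distance from the median; such a margin leaves the continuum model's own error aside; at 2.1 kcal/mol the margin is over half of the median's 3.0 kcal/mol: the rule says which way the barrier shifts rather than how far. Worked through for this step, 6.1 kcal/mol plus 3.0 kcal/mol equals 9.1 kcal/mol; in the conductor-like model of acetonitrile the calculation finds 8.5 kcal/mol, and that leaves 0.6 kcal/mol, inside the margin; with nothing added the gap would be 2.4 kcal/mol.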